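Two bonds have to break in `CC(=O)O[C@H:5]1[CH2:4][N:8]1[N:1]=O>>CC(=O)O[CH:5]=[CH2:4].O=[N+:1]=[N-:8]`: C5-N8 and C4-N8. Between atoms that start apart, the drawing shows no new bond. C5-C4 rises to a double bond, and N8-N1 rises to a double bond. The step drawn here, read from left to right, is a cheletropic loss of nitrous oxide from an N-nitrosoaziridine.

The reactant, `CC(=O)O[C@H:5]1[CH2:4][N:8]1[N:1]=O`, is a three-membered ring of two carbons and one nitrogen. The ring nitrogen carries the nitroso group. One ring carbon carries the acetoxy group, and the other is a methylene. The two carbons end up in `C=COC(C)=O`, which keeps the acetoxy group, and N8 ends up with N1 and the oxygen in `[N-]=[N+]=O`.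

What does this step cost, and how far does that figure differ from one level to another? Throughout, the level is B3LYP-D3(BJ)/def2-SVP in the gas phase and the energies are given in electronic energy, unless something else is named; a barrier is counted from the reactant at its lowest located minimum. The saddle point and the minima on both sides were optimised at B3LYP-D3(BJ)/def2-SVP. The two other levels, B3LYP/def2-SVP and ωB97M-V/def2-TZVP, are single points on those geometries.

The level that shares its basis set with the geometry's own level comes first. Set against B3LYP-D3(BJ)/def2-SVP, B3LYP/def2-SVP//B3LYP-D3(BJ)/def2-SVP moves the barrier, counted from the reactant at its lowest located minimum, by 0.6 kcal/mol, which counts as about the same, both in electronic energy in the gas phase. The other single point carries a different functional and a different basis set. Set against B3LYP-D3(BJ)/def2-SVP, ωB97M-V/def2-TZVP//B3LYP-D3(BJ)/def2-SVP raises the barrier, counted from the reactant at its lowest located minimum, by 4.0 kcal/mol, both in electronic energy in the gas phase.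

What, then, are the barriers themselves? On the geometries optimised at B3LYP-D3(BJ)/def2-SVP, the saddle point's and those of the minima on both sides, the barrier in electronic energy above the reactant at its lowest located minimum in the gas phase comes to 19.8 kcal/mol at B3LYP-D3(BJ)/def2-SVP, 20.4 kcal/mol at B3LYP/def2-SVP and 23.8 kcal/mol at ωB97M-V/def2-TZVP. Which of these levels comes closest to the true barrier is a question that this calculation leaves open.

The two sides of the drawing can also be set against each other as separate molecules, the reactant on one side and the pair of products on the other. What does each level give for that difference? The calculation assigns the step a -25.7 kcal/mol reaction energy in electronic energy between the separate, relaxed molecules of the two sides at B3LYP-D3(BJ)/def2-SVP in the gas phase. The first single point gives a -28.6 kcal/mol reaction energy in electronic energy between the separate, relaxed molecules of the two sides at B3LYP/def2-SVP//B3LYP-D3(BJ)/def2-SVP in the gas phase. The second single point yields a -22.8 kcal/mol reaction energy in electronic energy between the separate, relaxed molecules of the two sides at ωB97M-V/def2-TZVP//B3LYP-D3(BJ)/def2-SVP in the gas phase.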